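Let us put the step on the board: `O=[N+]([O-])c1cccc([N:9]=[N+:4]=[N-:3])c1.N#C[C:5](C#N)=[CH2:2]>>N#C[C:5]1(C#N)[N:3]=[N:4][N:9](c2cccc([N+](=O)[O-])c2)[CH2:2]1`.

Two bonds have to be made, N9-C2 and N3-C5. C2-C5, drawn double in the alkene, drops to a single bond, and so does N4-N9, drawn double in the azide. Let us read the labels with care. N9 is the azide nitrogen that carries the aryl ring with its nitro group, N3 is the terminal azide nitrogen, and N4 stands between them. On the alkene, C2 is the methylene end and C5 is the carbon with the two cyano groups. The terminal nitrogen N3 ends up on the carbon with the cyano groups, and N9, with its ring, ends up on the methylene carbon. The product has a five-membered ring of C5, N3, N4, N9 and C2, and every atom of the two reactants stands in that one product.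

The step drawn here, read from left to right, is a 1,3-dipolar cycloaddition of an azide to an alkene.

What we want on the board now is a height. How high does the saddle point of this step stand above the two separated molecules? How far does that number differ from one level to another, on structures that stay as they are? And how much energy lies between the two sides at each level? We leave those questions open until the numbers are up.

The saddle point and the minima on both sides are optimised at B3LYP-D3(BJ)/def2-SVP, and each other level here is a single point on those geometries. On this board, here the level is B3LYP-D3(BJ)/def2-SVP in the gas phase, energies are told in electronic energy and a barrier is measured from the separated molecules, save where something else is named. The calculation gives an 11.8 kcal/mol barrier at B3LYP-D3(BJ)/def2-SVP in the gas phase, in electronic energy, above the separated molecules for this step.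

Now the single points, one level at a time. Our opening single point returns a 16.1 kcal/mol barrier at M06-2X/6-311+G(d,p)//B3LYP-D3(BJ)/def2-SVP in the gas phase, in electronic energy, above the separated molecules. The second one brings a 16.9 kcal/mol barrier at ωB97M-V/def2-TZVP//B3LYP-D3(BJ)/def2-SVP in the gas phase, in electronic energy, above the separated molecules. The third one brings a 14.7 kcal/mol barrier at ωB97X-D/def2-SVP//B3LYP-D3(BJ)/def2-SVP in the gas phase, in electronic energy, above the separated molecules.

Now the two ends of the step, the pair of reactants and the ring product. Starting from the optimised structures themselves, we write down a -16.5 kcal/mol reaction energy at B3LYP-D3(BJ)/def2-SVP in the gas phase, in electronic energy, between the separate, relaxed molecules of the two sides. Beside it stands a -19.9 kcal/mol reaction energy at M06-2X/6-311+G(d,p)//B3LYP-D3(BJ)/def2-SVP in the gas phase, in electronic energy, between the separate, relaxed molecules of the two sides. Then comes a -20.1 kcal/mol reaction energy at ωB97M-V/def2-TZVP//B3LYP-D3(BJ)/def2-SVP in the gas phase, in electronic energy, between the separate, relaxed molecules of the two sides. The row closes with a -23.0 kcal/mol reaction energy at ωB97X-D/def2-SVP//B3LYP-D3(BJ)/def2-SVP in the gas phase, in electronic energy, between the separate, relaxed molecules of the two sides.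

We come back to the barriers and set each single point against the level that found the geometries, in the order we have used so far. Starting at the head of the row, with B3LYP-D3(BJ)/def2-SVP as the reference, M06-2X/6-311+G(d,p)//B3LYP-D3(BJ)/def2-SVP gives a barrier, counted from the separated molecules, that is 4.3 kcal/mol higher, in electronic energy in the gas phase. Next in the row, with B3LYP-D3(BJ)/def2-SVP as the reference, ωB97M-V/def2-TZVP//B3LYP-D3(BJ)/def2-SVP gives a barrier, counted from the separated molecules, that is 5.1 kcal/mol higher, in electronic energy in the gas phase. Last on the board, with B3LYP-D3(BJ)/def2-SVP as the reference, ωB97X-D/def2-SVP//B3LYP-D3(BJ)/def2-SVP gives a barrier, counted from the separated molecules, that is 2.9 kcal/mol higher, in electronic energy in the gas phase.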